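Which groups sit on the reacting atoms of `CO[C:7]1=[C:9](c2ccccn2)[CH2:5][N:8]=[N:3][CH2:1]1>>CO[C:7]([C:9](c1ccccn1)=[CH2:5])=[CH2:1].[N:8]#[N:3]`? C7 carries the methoxy group, C9 carries the pyridyl ring, and the ring double bond joins these two atoms. C1 is a methylene carbon between C7 and N3, and C5 is a methylene carbon between C9 and N8. The reactant is a six-membered ring. What has to change? C1-N3 and C5-N8 break. C5-C9 and C7-C1 rise to a double bond, C9-C7 drops to a single bond, and N3-N8 rises to a triple bond.

The step drawn here, read from left to right, is a retro-Diels-Alder loss of dinitrogen from a 3,6-dihydropyridazine to a diene.

What would one expect from the structures alone? The forecaster reasoned that both carbon-nitrogen bonds would stretch in one transition state while the forming triple bond already supplied stabilisation. It argued that weak carbon-nitrogen single bonds and so stable a departing molecule should make the climb easier than breaking two carbon-carbon bonds. The methoxy and pyridyl groups were expected to conjugate with the new double bonds and to act only in a secondary way. The forecaster also reasoned that the new triple bond and the conjugated diene should outweigh the two lost carbon-nitrogen single bonds and the lost carbon-carbon pi bond.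

A number means nothing until its terms are fixed: the level is ωB97M-V/def2-TZVP//B3LYP-D3(BJ)/def2-SVP in the gas phase and the energies are given in electronic energy, unless something else is named; a barrier is counted from the reactant at its lowest located minimum. How high is the saddle point? The climb comes out as a barrier of 13.7 kcal/mol in electronic energy above the reactant at its lowest located minimum at ωB97M-V/def2-TZVP//B3LYP-D3(BJ)/def2-SVP in the gas phase. The blind forecast of 30.0 kcal/mol for the barrier in electronic energy above the reactant at its lowest located minimum at ωB97M-V/def2-TZVP//B3LYP-D3(BJ)/def2-SVP in the gas phase was 16.3 kcal/mol too high.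

Is bare electronic energy the right quantity to quote? Zero-point energy is the first thing to ask about, and including it brings a barrier of 12.0 kcal/mol in electronic energy with zero-point energy above the reactant at its lowest located minimum at ωB97M-V/def2-TZVP//B3LYP-D3(BJ)/def2-SVP in the gas phase. Enthalpy comes next, with a barrier of 12.0 kcal/mol in enthalpy above the reactant at its lowest located minimum at ωB97M-V/def2-TZVP//B3LYP-D3(BJ)/def2-SVP in the gas phase. The harmonic free energy then stands at a barrier of 12.7 kcal/mol in free energy (harmonic, 1 atm) above the reactant at its lowest located minimum at ωB97M-V/def2-TZVP//B3LYP-D3(BJ)/def2-SVP in the gas phase.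

How are the soft vibrations to be handled? The treatment of low modes after Grimme gives each vibration an entropy between that of a harmonic oscillator and that of a free rotor, closer to the rotor the softer the vibration, and it leaves zero-point energy and enthalpy harmonic. With that treatment the calculation has a barrier of 12.3 kcal/mol in free energy (low modes after Grimme, 1 atm) above the reactant at its lowest located minimum at ωB97M-V/def2-TZVP//B3LYP-D3(BJ)/def2-SVP in the gas phase.

The standard state remains to be asked about, and it brings a barrier of 12.7 kcal/mol in free energy (harmonic, 1 M) above the reactant at its lowest located minimum at ωB97M-V/def2-TZVP//B3LYP-D3(BJ)/def2-SVP in the gas phase and a barrier of 12.3 kcal/mol in free energy (low modes after Grimme, 1 M) above the reactant at its lowest located minimum at ωB97M-V/def2-TZVP//B3LYP-D3(BJ)/def2-SVP in the gas phase.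

From where is the count taken? The minimum at the reactant end of the path is a starting point of its own, and from it the calculation has a barrier of 13.7 kcal/mol in electronic energy above the minimum at the reactant end of the path at ωB97M-V/def2-TZVP//B3LYP-D3(BJ)/def2-SVP in the gas phase.

Where does the step lead? The path has a reaction energy of -40.0 kcal/mol in electronic energy between the minima at the two ends of the path at ωB97M-V/def2-TZVP//B3LYP-D3(BJ)/def2-SVP in the gas phase. The geometry level has a reaction energy of -33.1 kcal/mol in electronic energy between the minima at the two ends of the path at B3LYP-D3(BJ)/def2-SVP in the gas phase. The products, once apart, show a reaction energy of -38.1 kcal/mol in electronic energy between the separate, relaxed molecules of the two sides at ωB97M-V/def2-TZVP//B3LYP-D3(BJ)/def2-SVP in the gas phase. The blind forecast of -45.0 kcal/mol for the reaction energy in electronic energy between the separate, relaxed molecules of the two sides at ωB97M-V/def2-TZVP//B3LYP-D3(BJ)/def2-SVP in the gas phase was 6.9 kcal/mol too low.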